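Two carbonyl groups sit side by side in the five-membered ring of the starting material, next to a ring oxygen, and a pyridine ring hangs on that ring through its carbon opposite the nitrogen: `c1cc([C:6]2=[CH:9][C:7](=[O:5])[C:2](=[O:3])[O:4]2)ccn1>>c1cc([C:6]([CH:9]=[C:7]=[O:5])=[O:4])ccn1.[C-:2]#[O+:3]`. The step drawn here, read from left to right, is a loss of carbon monoxide from a furan-2,3-dione to an alpha-oxoketene.

The left side is one molecule, `c1cc([C:6]2=[CH:9][C:7](=[O:5])[C:2](=[O:3])[O:4]2)ccn1`. C2 is the carbonyl carbon of the ester group in the ring, and it stands between the ring oxygen O4 and the ketone carbon C7. O4 also carries C6, the ring carbon that bears the pyridine ring. The right side is two molecules: the open-chain `c1cc([C:6]([CH:9]=[C:7]=[O:5])=[O:4])ccn1` and carbon monoxide, `[C-:2]#[O+:3]`. Two bonds break, O4-C2 and C2-C7, and both belong to C2. No bond forms between atoms that were apart on the left. C2 and O3 are the whole of the small product, and the rest of the ring opens into a chain with the pyridine ring at one end. O4-C6 rises to a double bond, and C6 is now a ketone carbon bearing the pyridine ring. C9-C6 drops to a single bond. C7-C9 rises to a double bond, and the ketene group runs from C9 through C7 to O5. C2-O3 is drawn double on the left and triple on the right, with a formal negative charge on C2 and a formal positive charge on O3.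

For both reaction energies the reactant side's energy is taken off the product side's: a difference between the separate, relaxed molecules of the two sides; the class is one in which one molecule becomes two; a single level serves throughout, B3LYP-D3(BJ)/def2-SVP in the gas phase, for geometries and harmonic frequencies too. This step's reaction energy is 21.4 kcal/mol in electronic energy and 17.0 kcal/mol with zero-point energy: a correction of -4.4 kcal/mol. Zero-point energy is what vibrations hold even at absolute zero; two molecules made from one have fewer vibrations together than the one had. Taking every class together, over 8,144 computed steps in which one molecule becomes two, none larger than 24 non-hydrogen atoms, the median correction is -3.8 kcal/mol, four in five from -5.0 kcal/mol to -2.4 kcal/mol; where no class is known, take 3.8 kcal/mol off the electronic reaction energy and keep a margin of 1.4 kcal/mol. In this one class 350 steps are counted: median correction -4.3 kcal/mol, four fifths of them between -4.5 kcal/mol and -3.9 kcal/mol; this step's own correction lies inside that range. The reaction energy with zero-point energy of a further step of this class is estimated by its electronic reaction energy less 4.3 kcal/mol, the margin being 0.4 kcal/mol (how far that range reaches from its median); a margin here is on the correction alone, not on the reaction energy's own accuracy. For this step the coarser estimate is 17.6 kcal/mol, the computed value 17.0 kcal/mol: 0.6 kcal/mol away, inside the coarser rule's margin of 1.4 kcal/mol. With the class's median instead, 21.4 kcal/mol less 4.3 kcal/mol makes 17.1 kcal/mol, 0.1 kcal/mol away from the computed 17.0 kcal/mol, inside the class's margin of 0.4 kcal/mol; here the class's rule comes nearer. With the geometries unchanged, a better level, ωB97M-V/def2-TZVP, gives this step an electronic reaction energy of +13.4 kcal/mol.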